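`[H]/N=[C:3](/C)[CH:7](O)[C:2](=[O:6])[NH2:1]`

Which bonds have to be made and broken among N1, C2, C3 and C7? Read them off the reaction as drawn: `[H]/N=[C:3](/C)[CH:7](O)[C:2](=[O:6])[NH2:1]>>O[CH:7]=[C:2]=[O:6].[H]/N=[C:3](/C)[NH2:1]`. The bonds that change in this step: a carbon-nitrogen bond forms, a carbon-carbon bond breaks, a carbon-nitrogen bond breaks and a carbon-carbon single bond becomes a double bond; the members of its class, steps that start from one molecule, drawn from two public data sets and recomputed here, share this pattern. The class takes in which changing bonds share an atom and leaves out all else in a structure; in size the members go up to 10 non-hydrogen atoms.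

What do you start from? You start from a primary amide, whose carbonyl carbon C2 carries O6 and the amino nitrogen N1. C2 is joined to C7, and C7 carries a hydrogen and a hydroxyl group. The third neighbour of C7 is C3, an imine carbon that bears a methyl group and a double bond to a nitrogen with one hydrogen on it.

Now take the changes at these atoms. C2-N1 breaks and C3-N1 forms, which hands the amino nitrogen from C2 to C3. C7-C3 breaks, and C7-C2 rises to a double bond. What do you get? You get two molecules. One is `[O:6]=[C:2]=[CH:7]O`, a ketene with a new double bond between C7 and C2, where C2 now bears O6 and C7 alone. The other is `[H]/N=[C:3](/C)[NH2:1]`, an amidine, where N1 now stands on C3 in the place of C7. And the saddle point? There N1, C2, C7 and C3 form a four-membered ring, and you find O6 outside it.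

Barriers from the minimum at the reactant end of the path, in electronic energy, in the gas phase, on geometries optimised at B3LYP-D3(BJ)/def2-SVP. This step's barrier is 76.6 kcal/mol at B3LYP-D3(BJ)/def2-SVP and 82.6 kcal/mol at ωB97M-V/def2-TZVP: it moves by +6.0 kcal/mol. Over 419 steps of the class, computed alike, that change has a median of +3.8 kcal/mol; its middle eight tenths run from +0.7 kcal/mol to +7.7 kcal/mol: this step lies inside that span. The class's median move, +3.8 kcal/mol, is smaller than the allowance, so it is the allowance that counts; the barrier at ωB97M-V/def2-TZVP of a next step computed alike is estimated by its barrier at B3LYP-D3(BJ)/def2-SVP with the class's median added, give or take 3.9 kcal/mol: the sum lay that near in eight of ten or more of the steps counted. Two distances for this step: 6.0 kcal/mol between its barriers at B3LYP-D3(BJ)/def2-SVP and at ωB97M-V/def2-TZVP as they stand, 2.2 kcal/mol once the median is added (80.4 kcal/mol): the latter is within the allowance. This step belongs to the 419 steps counted.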